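Groups first, as drawn. The reactant `C#[C:3][CH:6](N)[CH2:8][C:7](=O)O` carries a chain of four reacting carbons, in the order C3, C6, C8, C7. C3 is the inner carbon of a terminal alkyne. C6 bears the amino group and one hydrogen, and is bonded to the alkyne through C3 on one side and to C8 on the other. C6 therefore carries four different groups, and the drawing gives it no configuration. C8 is a methylene joining C6 to C7. C7 is the carbon of a carboxylic acid group, with its carbonyl oxygen and its hydroxyl group. Nothing carries a formal charge. The step as drawn is `C#[C:3][CH:6](N)[CH2:8][C:7](=O)O>>N[CH:6]=[CH2:8].C#[C:3][C:7](=O)O`. Its class: steps of two public data sets, computed anew, in which bonds between the same elements form, break and change their order in the same pattern.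

One molecule on the left, two on the right. Note for later: the chain is cut at both of its outer bonds. C6-C3 breaks and C8-C7 breaks. The middle pair of carbons ends up in one product and the outer pair in the other. C6-C8 rises to a double bond, which gives `[CH2:8]=[CH:6]N`: C6 now bears the amino group and one hydrogen on a double bond, and C8 is a terminal methylene. C7-C3 forms, which gives `C#[C:3][C:7](=O)O`: the alkyne carbon C3 now bears the carboxylic acid group directly. The triple bond stays a triple bond, the amino group stays on C6, both oxygens stay on C7, and no hydrogen changes its atom. All four bond changes belong to the same step. At the saddle point C3, C6, C8 and C7 form a ring of four atoms.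

Barriers from the minimum at the reactant end of the path, in electronic energy, in the gas phase, on geometries optimised at B3LYP-D3(BJ)/def2-SVP. At M06-2X/def2-TZVP this step's barrier is 74.1 kcal/mol, at ωB97M-V/def2-TZVP 73.1 kcal/mol: a move by -1.0 kcal/mol. For that change the class's median is +0.6 kcal/mol over 413 steps computed alike; eight of ten lie between -0.9 kcal/mol and +1.7 kcal/mol; this step lies under the lower end of that span. A next step of this class computed alike: its barrier at M06-2X/def2-TZVP plus the class's median, give or take 1.5 kcal/mol, is what to expect at ωB97M-V/def2-TZVP: it held in eight of ten or more of these steps. For this step the sum is 74.7 kcal/mol and the barrier at ωB97M-V/def2-TZVP 73.1 kcal/mol: 1.6 kcal/mol apart, outside the allowance; with nothing added the two barriers lie 1.0 kcal/mol apart; this step is one of the 413 steps counted.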